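`O=[C:9]=[CH:8]F.FC(F)(F)c1cccc([CH:3]=[O:5])c1>>O=[C:9]1[C@@H:8](F)[C@H:3](c2cccc(C(F)(F)F)c2)[O:5]1`

`CC[CH:8]=[C:9]=O.FC(F)(F)c1cccc([CH:3]=[O:5])c1>>CC[C@H:8]1[C:9](=O)[O:5][C@@H:3]1c1cccc(C(F)(F)F)c1`

The pair shown is made of two reactions of a single class: each time, from left to right as drawn, a [2+2] cycloaddition of a ketene with a carbonyl compound to a beta-lactone.

One change separates the two drawings: the group on C8, a fluorine atom in the fluoro member and an ethyl group in the ethyl member.

Left-hand side, each time: two separate molecules. One is the ketene, with C8 double-bonded to C9 and C9 double-bonded to an oxygen atom. The other is an aromatic aldehyde, identical in the two members: a benzene ring carrying a trifluoromethyl group and, meta to it, the aldehyde carbon C3, double-bonded to O5.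

Right-hand side, each time: one molecule, built around a four-membered ring of three carbons and one oxygen, the beta-lactone.

One account of the bonds covers both members. Two bonds appear on the right that the left lacks: C8-C3 forms, and C9-O5 forms. These close the ring through C8, C9, O5 and C3. Two double bonds are lost: C8-C9 drops to a single bond, and C3-O5 drops to a single bond.

Now the position of the varied group. On the left it stands directly on C8, the end carbon of the ketene, with the ethyl group attached through its methylene carbon. That is an atom whose bonds change, so the group is on such an atom and not merely near one. On the right it is still bonded to C8, now a ring carbon bonded to C9 and C3, and it stands outside the ring.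

One definition serves both members: right-hand side less left-hand side, taken between the separate, relaxed molecules of the two sides; two reaction energies within 1.0 kcal/mol of each other are too close to call; otherwise the more negative one is named as the lower; the four reaction energies are electronic energies, computed for the gas phase; the four numbers rest on the structures optimised at B3LYP-D3(BJ)/def2-SVP.

The fluoro member's reaction energy at M06-2X/def2-TZVP amounts to -40.3 kcal/mol, the ethyl member's to -30.2 kcal/mol; the difference comes to 10.1 kcal/mol, and the lower value belongs to the fluoro member.

The fluoro member has a reaction energy of -41.7 kcal/mol at ωB97M-V/def2-TZVP, the ethyl member one of -32.3 kcal/mol: a difference of 9.4 kcal/mol, and the fluoro member lies lower.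

The ethyl member's reaction energy less the fluoro member's equals the energy of an exchange on paper, in which the ethyl member's reaction runs forwards and the fluoro member's backwards.

On going from M06-2X/def2-TZVP to ωB97M-V/def2-TZVP the reaction energy of the fluoro member shifts by -1.4 kcal/mol, the one of the ethyl member by -2.1 kcal/mol; the difference between the two changes by 0.7 kcal/mol, from +10.1 kcal/mol to +9.4 kcal/mol.

For 461 counted pairs from 357 reactions of the class, signs aside, the median is 1.6 kcal/mol for a reaction energy's shift and 0.3 kcal/mol for a difference's change, and 0.5 kcal/mol bounds the change in eight pairs out of ten; a lower member is named at M06-2X/def2-TZVP in 388 pairs; at ωB97M-V/def2-TZVP that member stays lower in 384, gives way in none, and the call is too close in 4; this pair is one of the pairs counted for the class.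

If a further pair from the class is to be judged, the difference at M06-2X/def2-TZVP serves as the estimate at ωB97M-V/def2-TZVP, to within 0.5 kcal/mol eight times out of ten; in 384 of the 388 ranked pairs the lower member stays the same; for a single reaction energy the median shift is 1.6 kcal/mol: at least twice a difference's 0.3 kcal/mol; the counts compare one setting with the other and give no verdict on either level.

This pair's own difference changes by 0.7 kcal/mol between the two settings, outside the rule's 0.5 kcal/mol; the fluoro member stays the lower member, at M06-2X/def2-TZVP and at ωB97M-V/def2-TZVP.

How often such an estimate holds was counted on some computed cases of the class; for further cases it may hold less often.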